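Let us put the reaction on the board: `c1cc2c(cc(oc2cc1Sc1ccc[c:4]([Cl:8])n1)CC)=O.c1c[n-:7]cc1>>c1(=O)cc(oc2c1ccc(Sc1ccc[c:4](-[n:7]3cccc3)n1)c2)CC.[Cl-:8]`. We read the groups around the reacting atoms. C4 is a carbon of a six-membered ring that holds one nitrogen, and it bears the chlorine Cl8. That ring nitrogen is bonded directly to C4, and its other neighbour is the ring carbon bearing the sulfur bridge. Across that bridge lies the fused ring system with the ethyl and carbonyl groups. The pyrrolide is a five-membered ring with its formal negative charge on N7. Between the two sides, C4-N7 forms and C4-Cl8 breaks. The change drawn is an attack by an anion on a halogen-bearing aromatic carbon.

So we have questions for the board. How close are C4 and N7 at the transition state, and how long is C4-Cl8 there? Which partner gives electrons? How high does the barrier lie, and where does the step finish?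

Take the lengths in three pictures, side by side. The reactant has C4-Cl8 of length 1.75 Å at the reactant end. The next picture has C4-N7 measuring 2.03 Å and C4-Cl8 at 1.78 Å at the saddle point. The third has C4-N7 measuring 1.40 Å at the path's product end.

Now a word on our yardstick: GFN2-xTB provided charges and Wiberg bond orders. How much bonding do we find in each of the two bonds at the saddle point? We read a C4-N7 bond order of 0.38 at the transition state beside a C4-Cl8 bond order of 0.91.

Which partner gives electrons? The pyrrolide has given up charge at the transition state, and the substrate has taken up charge at the transition state.

We turn to a height next. Here is our frame: the measure is gas-phase free energy (1 atm, 298 K, low modes after Grimme), from the partners' complex, where nothing else is named. A neural network potential named OrbMol v2 supplied both geometries and energies. How large is the barrier? The calculation returns a 14.5 kcal/mol barrier. And where does the step finish? The computed step comes out with a reaction energy of -33.0 kcal/mol from the first minimum to the last, the products lying together as one complex. The path started from a single starting conformer. The potential was built to copy ωB97M-V with def2-TZVPD. To match DFT on similar steps, the energy of the saddle point was lowered by three tenths of a kcal/mol.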